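In `CC1(C)[CH:7]=[CH:2][CH:4]=[CH:8]1.COC(=O)[CH:9]=[CH2:5]>>COC(=O)[C@H:9]1[C@H:8]2C(C)(C)[C@H:7]([CH:2]=[CH:4]2)[CH2:5]1`, the bonds to be made are C7-C5 and C8-C9. C5-C9 drops to a single bond, C7-C2 drops to a single bond and C4-C8 drops to a single bond, while C2-C4 rises to a double bond. The step drawn here, read from left to right, is a Diels-Alder reaction. Partner A is `CC1(C)[CH:7]=[CH:2][CH:4]=[CH:8]1`, which bears C2, C4, C7 and C8, and partner B is `[CH2:5]=[CH:9]C(=O)OC`, which bears C5 and C9. A quaternary carbon bearing two methyl groups is bonded to both C7 and C8, and it ends up as the one-carbon bridge of the bicyclic product. C9 carries the methoxycarbonyl group and C5 is a methylene end. C7 and C8 each bear one hydrogen. Three questions stand open. How long are the new bonds at the transition state, and how far has each come? Which partner gives electrons? How high is the climb, and where does the step end?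

The saddle point is exo, and the reacting atoms form a ring of six atoms there. The optimised structure has 2.15 Å for C7-C5 and 2.41 Å for C8-C9 at the transition state. In the product the same two bonds show C7-C5 measuring 1.56 Å at the product end of the path and C8-C9 measuring 1.57 Å. Bond orders are Wiberg bond orders in the IAO basis and charges are IAO charges, at B3LYP-D3(BJ)/def2-SVP. Bond by bond, the bond order of C7-C5 at the transition state, 0.43, is larger than that of C8-C9, 0.28. As a share of the whole change, C7-C5 has made 44% of its change in bond order at the transition state, and C8-C9 has made 30% of its change in bond order. On average the two forming bonds stand at 37% of their change in bond order. This is an early transition state. For the neighbouring bonds, the saddle point has a bond order of 1.40 for C2-C4 at the transition state and a bond order of 1.45 for C5-C9. The calculation assigns a synchronicity of 0.81 at the transition state, and the path has a single stage.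

As for the direction of electron flow, partner A has given up 0.12 e of charge at the transition state, and partner B has taken up 0.12 e of charge at the transition state. Of the two frontier gaps, the gap from the HOMO of partner A to the LUMO of partner B at B3LYP-D3(BJ)/def2-SVP, 4.5 eV, is smaller than the gap from the HOMO of partner B to the LUMO of partner A at B3LYP-D3(BJ)/def2-SVP, 7.0 eV.

How high is the climb to this point? The setting, unless another is named: electronic energy, ωB97M-V/def2-TZVP//B3LYP-D3(BJ)/def2-SVP, the gas phase, with a barrier measured from the separated molecules. The calculation gives a barrier that comes to 20.3 kcal/mol in electronic energy above the separated molecules at ωB97M-V/def2-TZVP//B3LYP-D3(BJ)/def2-SVP in the gas phase. A second figure for the same barrier is a barrier that comes to 13.7 kcal/mol in electronic energy above the separated molecules at B3LYP-D3(BJ)/def2-SVP in the gas phase. What does it cost to bend each partner into shape? The electronic distortion energy of partner B at B3LYP-D3(BJ)/def2-SVP in the gas phase, 10.6 kcal/mol, is smaller than that of partner A, 20.4 kcal/mol. Between the partners in these shapes the computed attraction is an electronic interaction energy of -17.4 kcal/mol between the two distorted partners at the transition state at B3LYP-D3(BJ)/def2-SVP in the gas phase. The step closes with a reaction energy of -29.2 kcal/mol in electronic energy between the separate, relaxed molecules of the two sides at ωB97M-V/def2-TZVP//B3LYP-D3(BJ)/def2-SVP in the gas phase.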